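What does the saddle point of this step look like, bond by bond, and what does it cost? The step, with labels on the reacting atoms, is `O=c1c2cnn(-c3ccccc3)c2nc([S@:3]([CH2:5][CH:1]=[CH2:8])=[O:2])n1-c1ccccc1>>[CH:1](=[CH2:5])[CH2:8][O:2][S:3]c1nc2n(-c3ccccc3)ncc2c(n1-c1ccccc1)=O`. As drawn, the step is a [2,3]-sigmatropic shift of an allyl sulfoxide.

In the reactant, S3 is bonded to O2, to the methylene carbon C5 and to a carbon of the fused ring system. That ring carbon stands between two ring nitrogens, one of which bears a phenyl group. The same six-membered ring holds a carbonyl group, and the five-membered ring fused to it carries a second phenyl group on a nitrogen. C5 is joined to C1, and C1 is doubly bonded to the terminal carbon C8. C5 and C8 each carry two hydrogens. In the product, O2 stands between S3 and C8, and the double bond lies between C1 and C5.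

Reading the two drawings side by side, C8-O2 forms and C5-S3 breaks. The drawings also differ in S3-O2, which becomes single, in C8-C1, which turns into a single bond, and in C1-C5, which becomes a double bond.

Two questions are open. How long are C8-O2 and C5-S3 at the saddle point, set against their lengths in the minima? And how much bond do the atoms named here share in that structure?

The carbon-sulfur bond appears with C5-S3 of length 1.84 Å at the path's reactant end and a C5-S3 distance of 2.38 Å at the saddle point. The carbon-oxygen bond appears with a C8-O2 length of 2.06 Å in the transition structure and a C8-O2 distance of 1.45 Å at the end of the path.

One definition comes in here: Wiberg bond orders are those of GFN2-xTB. For the two bonds drawn as forming and breaking, the computation returns a C8-O2 bond order of 0.30 in the transition structure and a C5-S3 bond order of 0.38. The allyl carbons show a C8-C1 bond order of 1.48 and a C1-C5 bond order of 1.46. The link between sulfur and oxygen comes in with an S3-O2 bond order of 1.66.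

The energy is the remaining question. As for the energy, barriers count from the minimum on the reactant side, as gas-phase electronic energy, where nothing else is named. Behind both energies and geometries stands OrbMol v2, which is a neural network potential. This step has a 19.2 kcal/mol barrier. Where does the product side stand? The computed balance of the step is a -7.8 kcal/mol reaction energy between the minima at either end. The path started from one initial conformer. The potential aims to copy ωB97M-V in def2-TZVPD. The energy of the saddle point was lowered by three tenths of a kcal/mol, to match DFT on related steps. The gas-phase reaction energy does not settle the direction: in solution an allylic sulfoxide is usually more stable than its sulfenate, though less so with an electron-poor ring on sulfur.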